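`CC(C)Oc1ccc[c:6]([N+:9]#[C-:5])c1`

C6-C5 has to form and C6-N9 has to break in this reaction: `CC(C)Oc1ccc[c:6]([N+:9]#[C-:5])c1>>CC(C)Oc1ccc[c:6]([C:5]#[N:9])c1`. As drawn, from left to right, this step is a rearrangement of an isocyanide to a nitrile.

The starting material is `[C-:5]#[N+:9][c:6]1cccc(OC(C)C)c1`, a benzene ring with two substituents. The ring has six carbons: four bear hydrogen, one bears the isopropoxy group through its oxygen, and the sixth is C6, which bears the isocyano group. The two substituted ring carbons are meta to each other, with one hydrogen-bearing ring carbon between them. Both ring neighbours of C6 bear hydrogen.

Now the reacting atoms. In the isocyano group, C6 is bonded to N9, and N9 is joined by a triple bond to C5, the terminal atom of the group. As drawn, N9 carries a formal positive charge and C5 a formal negative charge. C5 has no direct bond to C6 in the starting material; N9 is the link between them. C5 bears no further atom.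

The nitrogen-carbon triple bond is drawn on both sides of the arrow, so it stands outside the bonds that form or break. The ring bonds and the isopropoxy group also stay as drawn: its oxygen is bonded to a ring carbon and to a carbon bearing two methyl groups and one hydrogen. One molecule stands on each side of the arrow, and the two are isomers.

The product is `CC(C)Oc1ccc[c:6]([C:5]#[N:9])c1`. What is new in it is the bond from ring carbon C6 to C5. C6 now bears C5, C5 bears the triple bond to N9, and N9 is the terminal atom of a cyano group, with formal charges gone from both atoms.

In this class one molecule passes through the saddle point; level, geometries and harmonic frequencies: B3LYP-D3(BJ)/def2-SVP; an ideal gas, 298.15 K, 1 atm; barriers count from the reactant at its lowest located minimum. The Gibbs free energy of activation is the electronic barrier plus the changes in zero-point energy and thermal enthalpy, plus the entropy term, which is minus the temperature times the change in entropy. A correction of -1.4 kcal/mol leads from 42.1 kcal/mol in electronic energy to 40.7 kcal/mol in free energy. Four in five of 192 counted reactions of the class show a correction from -1.9 kcal/mol to -1.3 kcal/mol, median -1.5 kcal/mol; here it lies inside that range. What to try on a further reaction of the class: take off 1.5 kcal/mol, allow a margin of 0.4 kcal/mol; at least four cases in five stayed inside that. Here: 42.1 kcal/mol less 1.5 kcal/mol leaves 40.6 kcal/mol, against 40.7 kcal/mol computed: 0.1 kcal/mol apart, inside the margin.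

How often such an estimate holds was counted on some computed cases of the class; for further cases it may hold less often.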